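`Br[C:3]([CH:5]=[CH2:7])=[CH2:9].O=C1C=C(Br)C(=O)[CH:1]=[CH:4]1`

Notes for later: the ring to watch is the one the reacting atoms make at the saddle point, six atoms, C4, C1, C9, C3, C5 and C7, in `Br[C:3]([CH:5]=[CH2:7])=[CH2:9].O=C1C=C(Br)C(=O)[CH:1]=[CH:4]1>>O=C1C=C(Br)C(=O)[C@@H:1]2[CH2:9][C:3](Br)=[CH:5][CH2:7][C@H:4]12`. The left molecule, `[CH2:7]=[CH:5][C:3](=[CH2:9])Br`, has two carbon-carbon double bonds, C3-C9 and C7-C5, with bromine on C3. The right molecule, `O=C1[CH:4]=[CH:1]C(=O)C(Br)=C1`, is a six-membered ring with two carbonyl groups and two ring double bonds: one carries a bromine, and the other is C4-C1. Reading across the arrow, C7-C4 forms and C9-C1 forms. C5-C3 rises to a double bond. C7-C5 drops to a single bond, C3-C9 drops to a single bond, and C4-C1 drops to a single bond. Both bromine atoms stay in place. The step drawn here, read from left to right, is a Diels-Alder reaction. The shape at the saddle point is exo.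

The saddle point and the minima on both sides were optimised at B3LYP-D3(BJ)/def2-SVP, and each other level here is a single point on those geometries. How far does the barrier differ from level to level? Which way does each shift go? And what does each level give for the reaction energy?

One convention for everything below: unless something else is named, an energy here is an electronic energy at B3LYP-D3(BJ)/def2-SVP in the gas phase and a barrier is counted from the separated molecules. The shifts come first, each counted from the geometry's own level. To start, from B3LYP-D3(BJ)/def2-SVP to B3LYP/6-31G(d)//B3LYP-D3(BJ)/def2-SVP the barrier, counted from the separated molecules, rises by 10.2 kcal/mol; both barriers are in electronic energy in the gas phase. For the second single-point level, from B3LYP-D3(BJ)/def2-SVP to ωB97X-D/def2-SVP//B3LYP-D3(BJ)/def2-SVP the barrier, counted from the separated molecules, rises by 4.3 kcal/mol; both barriers are in electronic energy in the gas phase. For the last one, from B3LYP-D3(BJ)/def2-SVP to ωB97X-D/def2-TZVP//B3LYP-D3(BJ)/def2-SVP the barrier, counted from the separated molecules, rises by 7.4 kcal/mol; both barriers are in electronic energy in the gas phase.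

Now the barriers themselves, in the same order of levels, starting from the geometry's own: on the geometries optimised at B3LYP-D3(BJ)/def2-SVP, the saddle point's and those of the minima on both sides, the barrier in electronic energy above the separated molecules in the gas phase comes to 9.1 kcal/mol at B3LYP-D3(BJ)/def2-SVP, 19.3 kcal/mol at B3LYP/6-31G(d), 13.4 kcal/mol at ωB97X-D/def2-SVP and 16.5 kcal/mol at ωB97X-D/def2-TZVP.

The reaction energies get a paragraph of their own, in the same order. First comes a -44.7 kcal/mol reaction energy at B3LYP-D3(BJ)/def2-SVP in the gas phase, in electronic energy, between the separate, relaxed molecules of the two sides. The next entry is a -34.8 kcal/mol reaction energy at B3LYP/6-31G(d)//B3LYP-D3(BJ)/def2-SVP in the gas phase, in electronic energy, between the separate, relaxed molecules of the two sides. After that stands a -53.6 kcal/mol reaction energy at ωB97X-D/def2-SVP//B3LYP-D3(BJ)/def2-SVP in the gas phase, in electronic energy, between the separate, relaxed molecules of the two sides. The notes close on a -45.6 kcal/mol reaction energy at ωB97X-D/def2-TZVP//B3LYP-D3(BJ)/def2-SVP in the gas phase, in electronic energy, between the separate, relaxed molecules of the two sides.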